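Which groups sit on the reacting atoms in `C[Si-:8](C)[S@@H+:3]C>>C[SiH:8](C)[S:3]C`? Si8 carries two methyl groups and S3 carries one, and on the left H3 sits on S3, with S3 bonded to Si8.

The step drawn here, read from left to right, is a shift of a hydrogen from sulfur to silicon in the Lewis adduct of a silylene with a single thiol molecule, the second half of the insertion into the S-H bond, computed in the gas phase.

What is the molecule on the left? It is one adduct with two formal charges, plus on S3 and minus on Si8. S3 has three bonds, to its methyl carbon, to H3 and to Si8. Si8 also has three bonds, to its two methyl carbons and to S3.

What is the molecule on the right? It is a neutral isomer of the adduct. Si8 has four bonds, to its two methyl carbons, to S3 and to the former H3. S3 has two bonds, to its methyl carbon and to Si8.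

Which bonds differ between the two sides? H3 leaves S3, and S3-H3 is gone. Si8-H3 is new on the product side.

Each reaction energy is taken between the reactant and the product, each at its lowest located minimum; the comparison is of electronic energies in the gas phase; both levels are run on one set of geometries, from B3LYP-D3(BJ)/def2-SVP.

For this step the calculation gives a reaction energy of -52.5 kcal/mol at B3LYP-D3(BJ)/def2-SVP and of -54.8 kcal/mol at ωB97M-V/def2-TZVP; the shift is -2.3 kcal/mol.

Within the class, over 141 counted steps, shifts run from -2.5 kcal/mol to -0.9 kcal/mol in eight cases of ten, with a median of -1.7 kcal/mol; this step, one of those counted, lies inside that span.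

Given a further step of the class, take 1.7 kcal/mol off its reaction energy at B3LYP-D3(BJ)/def2-SVP to estimate the one at ωB97M-V/def2-TZVP, with a margin of 0.8 kcal/mol, that span's farthest reach from its median; it is the shift's spread that the margin measures: how near either level comes to the true value is another matter.

This step by the rule: -52.5 kcal/mol less 1.7 kcal/mol comes to -54.2 kcal/mol, where ωB97M-V/def2-TZVP gives -54.8 kcal/mol, a gap of 0.6 kcal/mol, inside the margin; taken over unchanged, the value at B3LYP-D3(BJ)/def2-SVP would lie 2.3 kcal/mol from the one at ωB97M-V/def2-TZVP.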